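At the reactant end of the path stands `C[C:4](=[CH2:8])[CH:9](N)[N:1](N)[CH3:6]`, with every bond still as drawn. C9 carries an amino group and is joined on one side to the alkene carbon C4 and on the other to the nitrogen N1. N1 bears a further amino group and the methyl carbon C6, and H6 is one of the hydrogens on C6. C4 carries a methyl group and is doubly bonded to the methylene carbon C8. The products are `C[C:4]([CH3:8])=[CH:9]N` and `N[N:1]=[CH2:6]`, so the molecule splits into two fragments. Reading the two sides against each other gives the list of changes. C8-H6 forms. H6-C6 breaks and C9-N1 breaks. C6-N1 rises to a double bond, C4-C9 rises to a double bond, and C8-C4 drops to a single bond. The atoms C8, C4, C9, N1, C6 and H6 are linked in a closed loop once H6 bridges C6 and C8, and at the transition state the reacting atoms form a ring of six atoms.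

Three questions are open. Do the hydrogen transfer and the cleavage at C9 proceed side by side, or one after the other? Where on the path does the transition state lie? How high is the barrier?

Two conventions are needed for what comes next: the bond orders are of Wiberg's kind, in the IAO basis and the charges are IAO charges. Further, unless something else is named, an energy here is an electronic energy at B3LYP-D3(BJ)/def2-SVP in the gas phase, and a barrier is counted from the minimum at the reactant end of the path.

The place to look on the way up is the link between C9 and N1, set against the two bonds of H6. In the calculation, at 49% of the stretch of the path in which the bonds change the electronic energy at B3LYP-D3(BJ)/def2-SVP in the gas phase is 33.8 kcal/mol above the minimum at the reactant end of the path, with C8-H6 at 1.86 Å (bond order 0.11), H6-C6 at 1.13 Å (0.82), C9-N1 at 2.14 Å (0.47). The three bond orders there invite the question of sequence. As for the hydrogen's new bond, along the path C8-H6 lags behind C9-N1. For the bond that the hydrogen leaves, along the path H6-C6 lags behind C9-N1.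

The next thing to locate is the top of the profile. On the same scale, the transition state lies at 67% of the stretch of the path in which the bonds change. The computed climb to that point amounts to a barrier of 37.5 kcal/mol in electronic energy above the minimum at the reactant end of the path at B3LYP-D3(BJ)/def2-SVP in the gas phase. A single-point energy on the same geometries yields a barrier of 49.1 kcal/mol in electronic energy above the minimum at the reactant end of the path at ωB97M-V/def2-TZVP//B3LYP-D3(BJ)/def2-SVP in the gas phase.

Beyond the saddle point the atom to watch is H6, which sits between C6 and C8, while the two fragments are held by what remains between C9 and N1. The optimised path shows that at 74% of the stretch of the path in which the bonds change the electronic energy at B3LYP-D3(BJ)/def2-SVP in the gas phase is 34.0 kcal/mol above the minimum at the reactant end of the path, with C8-H6 at 1.36 Å (bond order 0.57), H6-C6 at 1.46 Å (0.36), C9-N1 at 2.31 Å (0.19).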